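`C[C:6](C)=[O+:7][O-:4]`

Which bonds have to be made and broken between C6, O7 and O4 in `C[C:6](C)=[O+:7][O-:4]>>C[C:6]1(C)[O:7][O:4]1`?

As drawn, from left to right, this step is a closure of a carbonyl oxide to a dioxirane.

C6-O4 forms, and it is the one new bond on the product side. Nothing is marked as breaking outright. C6-O7 drops to a single bond, and the double bond between those two atoms is gone from the product side.

What is each molecule? The reactant is an open chain running from C6 through O7 to O4, with C6 and O4 as its two ends. The product is a three-membered ring of one carbon and two oxygens.

Where do the formal charges sit? As drawn, O7 carries a positive charge and O4 a negative one. The product has no formal charge on any atom.

What does C6 carry? C6 bears two methyl groups. With them, C6 has three bonded neighbours in the reactant and four in the product. O4 has one bonded neighbour in the reactant and two in the product.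

The class is one in which one molecule becomes another; each reaction energy is the difference between the reactant and the product, each at its lowest located minimum: what the product side has, less what the reactant side has; everything here is at B3LYP-D3(BJ)/def2-SVP in the gas phase, the geometries and harmonic frequencies too; each species counts as an ideal gas at 1 atm, 298.15 K; what is called the entropy term is minus the temperature times the change of entropy: plus where entropy is lost, minus where it is gained. This step's reaction energy: -18.7 kcal/mol in electronic energy, -17.4 kcal/mol in free energy; the correction is +1.3 kcal/mol. By itself the entropy term is +0.9 kcal/mol: no molecule is gained or lost, so almost none of the free motion becomes vibration, or vibration free motion; zero-point energy and thermal enthalpy make up the other +0.4 kcal/mol of the correction. Leaving the class aside and counting all 17,607 computed steps in which one molecule becomes another, none larger than 26 non-hydrogen atoms, +0.1 kcal/mol is the median correction, and from -1.6 kcal/mol to +3.1 kcal/mol lie four in five; a step of an unknown class can go by the rule by the count of molecules: its electronic reaction energy alone, with a margin of 3.0 kcal/mol. +1.1 kcal/mol is the median correction of 32 counted steps of this one class; four in five of them lie from +0.3 kcal/mol to +1.6 kcal/mol; this step lies inside that range. The class's own rule puts the reaction energy in free energy of a further step of the class at its electronic reaction energy plus 1.1 kcal/mol, margin 0.8 kcal/mol (how far that range reaches from its median: at least four in five of the counted steps stay within that margin); such a margin covers the correction alone and says nothing of how accurate either reaction energy is; this class's margin exceeds half of its median correction (0.8 kcal/mol against 1.1 kcal/mol): four in five counted steps are corrected the same way, by anything from +0.3 kcal/mol to +1.6 kcal/mol, so the class's rule gives the sign rather than the amount. This step by the count of molecules: -18.7 kcal/mol unchanged, against -17.4 kcal/mol from the calculation, a gap of 1.3 kcal/mol, inside the count's margin of 3.0 kcal/mol. By the class's median, -18.7 kcal/mol plus 1.1 kcal/mol, the estimate for this step is -17.6 kcal/mol: a gap of 0.2 kcal/mol to the computed -17.4 kcal/mol, inside the class's margin of 0.8 kcal/mol; of the two the class's rule lands nearer.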